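Which bonds have to be made and broken in this step, `Cl[C:6]#[N+:1][O-:7].COC(=O)[C:4]#[C:2]C(C)(C)C>>COC(=O)[c:4]1[o:7][n:1][c:6](Cl)[c:2]1C(C)(C)C`?

As drawn, from left to right, this step is a 1,3-dipolar cycloaddition of a nitrile oxide to an alkyne.

Two bonds have to be made, C6-C2 and O7-C4, and the drawing has no bond that breaks outright. Take the molecules one at a time. On the left stands the nitrile oxide, a chain of C6, N1 and O7. C6 carries a chlorine atom and is joined to N1 by a triple bond. N1 bears a formal positive charge, and O7, singly bonded to N1, bears a formal negative charge. Its partner is the alkyne, whose triple bond is C2-C4. C4 carries a methyl ester group, attached through the carbonyl carbon of the ester, and C2 carries a tert-butyl group. On the right stands one neutral molecule built on a five-membered ring of one oxygen, one nitrogen and three carbons, in the sequence O7, N1, C6, C2, C4. The formal charges of N1 and O7 are gone from this drawing. C6-N1 and C2-C4 each appear here as a double bond of the ring. The ester group stands on C4, next to O7, and the tert-butyl group on C2, between C4 and C6, whose chlorine atom lies next to N1.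

Only the level of the energy changes: the geometries are those of B3LYP-D3(BJ)/def2-SVP; electronic energies in the gas phase are used throughout; by reaction energy is meant the difference between the separate, relaxed molecules of the two sides.

This step's reaction energy is -87.3 kcal/mol at B3LYP-D3(BJ)/def2-SVP and -89.7 kcal/mol at ωB97M-V/def2-TZVP: the reaction energy shifts by -2.4 kcal/mol.

For this class (231 counted steps), the median shift is -3.5 kcal/mol, with eight of ten between -4.5 kcal/mol and -2.6 kcal/mol; this step, one of those counted, lies over that span.

As to a further step of the class, the class's rule gives its reaction energy at ωB97M-V/def2-TZVP as the one at B3LYP-D3(BJ)/def2-SVP less 3.5 kcal/mol, with a margin of 1.0 kcal/mol (how far the span above reaches from its median); it is the shift's spread that the margin measures: how near either level comes to the true value is another matter.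

For this step the rule yields -87.3 kcal/mol less 3.5 kcal/mol, that is -90.8 kcal/mol; the calculation at ωB97M-V/def2-TZVP has -89.7 kcal/mol, 1.1 kcal/mol away, outside the margin.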